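`C[Si](C)(C)O[C:2]1=[C:9](C(F)(F)F)[O:6][C:5](=[O:4])[C:8]1=[O:10]`

A trimethylsilyloxy group stands on C2 and a trifluoromethyl group on C9 in the reaction drawn as `C[Si](C)(C)O[C:2]1=[C:9](C(F)(F)F)[O:6][C:5](=[O:4])[C:8]1=[O:10]>>C[Si](C)(C)O[C:2]([C:9](C(F)(F)F)=[O:6])=[C:8]=[O:10].[C-:5]#[O+:4]`. C2 and C9 are joined by a double bond, the one carbon-carbon double bond of the ring. The ring has five members: from C9 it runs through O6 to C5, on to C8 and back to C2. C5 carries the exocyclic oxygen O4 and C8 the exocyclic oxygen O10, so two carbonyl carbons are bonded directly to each other. C5 is also the one ring carbon with bonds to two oxygen atoms, O4 and the ring oxygen O6.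

On the right of the arrow stand two molecules. One is `[C-:5]#[O+:4]`, carbon monoxide, made of C5 and O4. The other, `C[Si](C)(C)O[C:2](=[C:8]=[O:10])[C:9](=[O:6])C(F)(F)F`, is an open chain that holds every remaining heavy atom of the reactant. For C5 to leave, two bonds must break: O6-C5 and C5-C8. What remains runs from O6 through C9 and C2 to C8 and O10. O6-C9 rises to a double bond. C9 is now the carbonyl carbon of a trifluoroacetyl group. C2-C9 drops to a single bond. C8-C2 rises to a double bond. C8 then stands between two double bonds, one to C2 and one to O10, the arrangement of a ketene. As a count of electron pairs, the pair of O6-C5 ends in O6-C9, the second pair of C2-C9 in C8-C2, the pair of C5-C8 in the lone pair on C5, and a lone pair of O4 in C5-O4. The trimethylsilyloxy group stays on C2 and the trifluoromethyl group on C9. No intermediate is drawn between the two sides of the arrow. What this step costs is read at its saddle point.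

Energies are electronic, at B3LYP-D3(BJ)/def2-SVP; the barrier is counted from the minimum at the reactant end of the path; each number in a solvent rests on single points at the gas-phase geometries and is set against the gas phase; 0.5 kcal/mol or less counts as about the same. For the loss of carbon monoxide from the ring, the calculation finds a barrier of 32.1 kcal/mol in the gas phase. The conductor-like model raises the barrier by 1.2 kcal/mol in acetonitrile and raises it by 0.7 kcal/mol in toluene. SMD raises the barrier by 2.5 kcal/mol in acetonitrile and raises it by 1.7 kcal/mol in toluene. Between the conductor-like model and SMD the barrier differs most for acetonitrile: by 1.3 kcal/mol, SMD's being the higher. Charges are IAO charges. The labelled atoms are the ring atoms C2, C9, O6, C5 and C8 with the carbonyl oxygens O4 and O10, and the bonds that change at them are O6-C5, C5-C8, O6-C9, C5-O4, C8-C2, C2-C9 and C8-O10; the last is drawn as a double bond on both sides and changes only in its computed order. Signs aside, the labelled atoms bear 0.19 e less charge at the transition state than at the reactant end of the path. Take 100 steps computed alike whose labelled atoms bear over 0.10 e less charge, signs aside, at the transition state: acetonitrile in the conductor-like model lowers the barrier in 31 of them, leaves it about the same in 35 and raises it in 34; this step is among the 34 with the higher barrier; in SMD acetonitrile raises this step's barrier.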